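In `COc1ccc([N:8]2[CH2:1][CH2:6][C:5]2=O)cc1>>COc1ccc([N:8]=[C:5]=O)cc1.[CH2:1]=[CH2:6]`, N8 carries a para-methoxyphenyl group, C5 carries the carbonyl oxygen, and C1 and C6 are plain methylene carbons with two hydrogens each. As drawn, from left to right, this step is a [2+2] cycloreversion of a beta-lactam to an alkene and an isocyanate.

Start with the reactant, `COc1ccc([N:8]2[CH2:1][CH2:6][C:5]2=O)cc1`: an amide shut into a ring. The ring has four members. Walking round it: N8 to C1, C1 to C6, C6 to C5, C5 back to N8. Nitrogen is the one heteroatom in that ring. N8 has no hydrogen; its three bonds go to C1, to C5 and to a carbon of the aryl ring, so the aryl group is the one substituent on the lactam nitrogen. C5 also has three neighbours: N8, C6 and the carbonyl oxygen. The methoxy group stands para to N8 on the aryl ring, and nothing in that ring or in the methoxy group changes its bonds. Same for the carbon-oxygen double bond at C5: drawn on both sides of the arrow.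

Now the bond changes. Two ring bonds break, C6-C5 and C1-N8, and they share no atom. The other two ring bonds stay, and no bond appears between atoms that were unbonded in the reactant. No hydrogen changes its carbon either. With those two bonds gone, the ring is gone and one molecule has become two.

New in the products: C6-C1 is now a double bond in `C=C`, each carbon bearing its two hydrogens, and N8-C5 is now a double bond in `COc1ccc([N:8]=[C:5]=O)cc1`. There C5 bears two double bonds, one to N8 and one to oxygen, and N8 bears the aryl group.

In this class one molecule passes through the saddle point; level, geometries and harmonic frequencies: B3LYP-D3(BJ)/def2-SVP; an ideal gas, 298.15 K, 1 atm; barriers count from the reactant at its lowest located minimum. Added here are the changes in zero-point energy and thermal enthalpy and the entropy term, which is minus the temperature times the change in entropy. A correction of -3.0 kcal/mol leads from 56.4 kcal/mol in electronic energy to 53.4 kcal/mol in free energy. The entropy term alone comes to -0.2 kcal/mol: a single molecule keeps its translation and nearly all its rotation on the way to the saddle point. 43 reactions counted for the class: a median correction of -3.8 kcal/mol, four in five between -4.8 kcal/mol and -2.3 kcal/mol; here it lies inside that range. What to try on a further reaction of the class: take off 3.8 kcal/mol, allow a margin of 1.5 kcal/mol; at least four cases in five stayed inside that. What the median correction gives here, 52.6 kcal/mol, misses the computed 53.4 kcal/mol by 0.8 kcal/mol: inside the margin.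

How often such an estimate holds was counted on some computed cases of the class; for further cases it may hold less often.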